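At the reactant end of the path sits `O=[N+]([O-])c1ccc(-[c:6]2[n:8][n:9][n:4](-c3ccccc3)[n:5]2)cc1`, a tetrazole: a five-membered ring of one carbon and four nitrogens. C6 is the ring carbon, and it carries a phenyl ring with a nitro group on it. N4 carries the plain phenyl ring. Going round the ring from C6 one meets N8, N9, N4 and N5, and N5 closes back onto C6. So N8 and N9 are neighbours on one side of the ring, and N5 stands between C6 and N4 on the other.

The whole change as drawn is `O=[N+]([O-])c1ccc(-[c:6]2[n:8][n:9][n:4](-c3ccccc3)[n:5]2)cc1>>O=[N+]([O-])c1ccc([C:6]#[N+:5][N-:4]c2ccccc2)cc1.[N:8]#[N:9]`. Two ring bonds break, C6-N8 and N4-N9. That cuts N8 and N9 out of the ring as a unit, and they leave as nitrogen gas, `N#N`, drawn with a triple bond between them. What stays behind is the open chain `O=[N+]([O-])c1ccc([C:6]#[N+:5][N-:4]c2ccccc2)cc1`: C6 with its nitrophenyl group, then N5, then N4 with its phenyl ring. C6-N5 is drawn there as a triple bond, with a plus charge on N5 and a minus charge on N4. Every pair of atoms bonded in the products was already bonded in the ring, so this is purely a ring coming apart.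

That leaves three things to ask. Do C6-N8 and N4-N9 let go together, or does one go and then the other? Where along the path does the transition state lie, nearer the ring or nearer the open chain and nitrogen gas? And does anything stop on the way?

To follow this we need energies and a measure of each bond. Unless something else is named, an energy here is an electronic energy at B3LYP-D3(BJ)/def2-SVP in the gas phase, and a barrier is counted from the minimum at the reactant end of the path. Also, by bond order is meant the Wiberg bond order in the IAO basis.

The two bonds to watch are C6-N8 and N4-N9. At 1% of the stretch of the path in which the bonds change the electronic energy at B3LYP-D3(BJ)/def2-SVP in the gas phase is 10.2 kcal/mol above the minimum at the reactant end of the path, with C6-N8 at 1.37 Å (bond order 1.27), N4-N9 at 1.45 Å (1.15).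

Now follow the ring bond at the nitrogen that carries the phenyl ring. N4-N9 reaches half of its change at 27% of the stretch of the path in which the bonds change. The bond from the ring carbon to the departing nitrogen unit is the next one to look at. C6-N8 reaches half of its change at 58% of that stretch. As for the sequence, along the path C6-N8 lags behind N4-N9.

Next comes the top of the climb, the pass every molecule has to cross on its way to nitrogen gas. The transition state comes at 63% of the stretch of the path in which the bonds change, and judged by how far the bond changes have come, the transition state is late. The two ring bonds are what to look at once more. At 63% of the stretch of the path in which the bonds change the electronic energy at B3LYP-D3(BJ)/def2-SVP in the gas phase is 38.6 kcal/mol above the minimum at the reactant end of the path, with C6-N8 at 1.80 Å (bond order 0.50), N4-N9 at 2.26 Å (0.26).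

The height of that pass is what a chemist wants from all this. The path itself has a barrier in electronic energy above the minimum at the reactant end of the path at B3LYP-D3(BJ)/def2-SVP in the gas phase that comes to 38.6 kcal/mol. Beside it stands a barrier in electronic energy above the minimum at the reactant end of the path at ωB97M-V/def2-TZVP//B3LYP-D3(BJ)/def2-SVP in the gas phase that comes to 48.2 kcal/mol.

Is there a resting place between the ring and the products, somewhere the molecule pauses on its way? The path runs in two stages through a single transition state, with no minimum between them.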